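`C/[N+:2]([CH2-:7])=[CH:8]/c1ccc(F)cc1.OC[C:6]#[CH:1]`

Two bonds have to be made on this board, C8-C1 and C7-C6, and the drawing marks no bond as broken. Let us write the whole reaction up, with every reacting atom labelled: `C/[N+:2]([CH2-:7])=[CH:8]/c1ccc(F)cc1.OC[C:6]#[CH:1]>>C[N:2]1[CH2:7][C:6](CO)=[CH:1][C@H:8]1c1ccc(F)cc1`. As drawn, from left to right, this step is a 1,3-dipolar cycloaddition of an azomethine ylide to an alkyne.

We take the left side slowly, starting with `C/[N+:2]([CH2-:7])=[CH:8]/c1ccc(F)cc1`. N2 carries a methyl group and a formal positive charge. C7 is a methylene end with a formal negative charge, bonded to N2. C8 is double-bonded to N2 and bears the fluorophenyl ring. The partner is `OC[C:6]#[CH:1]`, in which C6 and C1 share a triple bond; C6 bears the hydroxymethyl group and C1 bears a hydrogen.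

On the right stands `C[N:2]1[CH2:7][C:6](CO)=[CH:1][C@H:8]1c1ccc(F)cc1`, a ring of five atoms with one nitrogen in it. Now we mark the four carbons that matter on the board. C8 is joined to C1, and C7 is joined to C6, so each end of the ylide finds one end of the alkyne. As drawn, C8-N2 drops to a single bond. C1-C6 is triple on the left and double on the right.

A word on conventions: here the level is B3LYP-D3(BJ)/def2-SVP in the gas phase, energies are told in electronic energy and a barrier is measured from the complex of the two partners, save where something else is named. Likewise, charges are IAO charges and bond orders are Wiberg bond orders in the IAO basis.

Let us trace the path from the reactant end, with our eyes on two pairs of atoms, C8 with C1 and C7 with C6. 25% into the stretch of the path in which the bonds change, the electronic energy at B3LYP-D3(BJ)/def2-SVP in the gas phase stands at 4.4 kcal/mol above the complex of the two partners; C8-C1 is 2.50 Å long (bond order 0.19), C7-C6 is 2.46 Å long (0.20).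

Where does the transition state lie? 27% of the stretch of the path in which the bonds change lies before the transition state.

How high does it stand? The saddle point carries a barrier that comes to 4.4 kcal/mol above the complex of the two partners, in electronic energy at B3LYP-D3(BJ)/def2-SVP in the gas phase. Beside it stands a barrier that comes to 4.9 kcal/mol above the complex of the two partners, in electronic energy at ωB97M-V/def2-TZVP//B3LYP-D3(BJ)/def2-SVP in the gas phase.

How far have the two forming bonds come at the transition state? Early or late is judged here by the bond orders: on average the two forming bonds have come 20% of their way at the transition state (early under 40%, late over 60%), which makes it early; the place on the way, in per cent of the stretch, is a second measure. The path has a single stage.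

Beyond the saddle point we come back to the same two pairs, C8 with C1 and C7 with C6. 50% into the stretch of the path in which the bonds change, the electronic energy at B3LYP-D3(BJ)/def2-SVP in the gas phase stands at 2.9 kcal/mol below the complex of the two partners; C8-C1 is 2.21 Å long (bond order 0.49), C7-C6 is 2.12 Å long (0.54). The point at 50% of that stretch is not the path's end: its energy stands 74.7 kcal/mol above the minimum at the product end of the path. The step as a whole carries a reaction energy of -77.6 kcal/mol between the minima at the two ends of the path, in electronic energy at B3LYP-D3(BJ)/def2-SVP in the gas phase.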